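Let us take this one slowly, starting from the drawing. The reactant is `C/N=C\OC=O`, and with labels on the reacting atoms it reads `C/[N:3]=[CH:4]\OC=O`. What sits where? N3 carries a methyl group and is drawn with a double bond to C4. C4 carries the hydrogen H4 and an oxygen, and that oxygen leads on to a formyl group. Now look at the product, `C[NH:3][C-:4]=[O+]C=O`. The former H4 is on N3 there. C4 has no hydrogen left, is drawn with a negative formal charge, and is drawn with a double bond to the oxygen, which bears the positive formal charge.

Which bonds must change, then? C4-H4 breaks, and N3-H4 forms. The link N3-C4 is drawn double in the reactant and single in the product. The hydrogen moves from one atom to its direct neighbour, so the reacting atoms N3, C4 and H4 form a ring of three atoms at the transition state.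

That leaves you with several open questions. How high is the climb for such a shift? Where on the path does the transition state lie? How do the two bonds to H4 stand against each other at that place? And does the path have any stop on the way?

Two conventions are needed for what comes. On energies, what follows is electronic energy at B3LYP-D3(BJ)/def2-SVP in the gas phase wherever nothing else is named, with each barrier counted from the minimum at the reactant end of the path. On bonds, bond orders are Wiberg bond orders in the IAO basis.

Take the last question to begin with: in the calculation, the path has a single stage. Where is the top? The computed path says that the transition state lies at 43% of the stretch of the path in which the bonds change. Keep your eye on H4 there, held between its two neighbours, and compare its two distances and its two bond orders for yourself: 43% into the stretch of the path in which the bonds change, the electronic energy at B3LYP-D3(BJ)/def2-SVP in the gas phase stands at 76.0 kcal/mol above the minimum at the reactant end of the path; N3-H4 is 1.27 Å long (bond order 0.39), C4-H4 is 1.29 Å long (0.48).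

How do the two bonds to H4 compare at that place? By the computed bond orders, C4-H4 and N3-H4 are about equally far along at the transition state. And the position of the saddle point as a whole? Here judged by how far the bond changes have come, the transition state is central.

How high, then? For the climb the calculation gives a 76.0 kcal/mol barrier in electronic energy above the minimum at the reactant end of the path at B3LYP-D3(BJ)/def2-SVP in the gas phase. Single-point energies on the same geometries put beside it a 73.9 kcal/mol barrier in electronic energy above the minimum at the reactant end of the path at ωB97M-V/def2-TZVP//B3LYP-D3(BJ)/def2-SVP in the gas phase.

Now go on toward the product end. What is there to look at? Again the two distances from H4, one to N3 and one to C4, and the energy that remains: 94% into the stretch of the path in which the bonds change, the electronic energy at B3LYP-D3(BJ)/def2-SVP in the gas phase stands at 50.6 kcal/mol above the minimum at the reactant end of the path; N3-H4 is 1.04 Å long (bond order 0.82), C4-H4 is 1.65 Å long (0.05).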